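`C[C:4]1(C)[O:9][CH:6]=[C:2]1C(=O)C(F)(F)F>>C[C:4](C)=[C:2](C(=O)C(F)(F)F)[CH:6]=[O:9]`

`C[C:4]1(C)[O:9][CH:6]=[C:2]1C#N>>C[C:4](C)=[C:2](C#N)[CH:6]=[O:9]`

Taken from left to right as drawn, the one reaction is a four-electron ring opening of a 2H-oxete and so is the other.

The single change between the two reactions is the group on C2: the trifluoroacetyl member carries a trifluoroacetyl group there, the cyano member a cyano group. The left-hand side of each reaction is a four-membered ring built from C2, C4, O9 and C6, in which O9 is the one ring oxygen and C4 carries two methyl groups. The right-hand side of each is an open chain with no ring: C6 is now an aldehyde carbon holding O9, and C2 is an alkene carbon joined to C4. The bond changes are the same in both reactions. O9-C4 breaks. O9-C6 rises to a double bond. C2-C4 rises to a double bond. C6-C2 drops to a single bond. The changed group stands on C2 on both sides, joined through its carbonyl carbon in the trifluoroacetyl member and through its nitrile carbon in the cyano member. C2 is an end of both C2-C4 and C6-C2, so the group sits on an atom whose bonds change. C2 is also bonded directly to C4, one end of the broken bond.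

Only the level changes; the reaction energies stay electronic and in the gas phase; at neither level is a structure relaxed again: reactants and products stand as optimised at B3LYP-D3(BJ)/def2-SVP; a difference of 1.0 kcal/mol or less is too close to call; above that, the lower reaction energy is the more negative or less positive one; both reaction energies are defined alike: the difference between the reactant and the product, each at its lowest located minimum, with the left-hand side subtracted. At B3LYP-D3(BJ)/def2-SVP, -13.3 kcal/mol is computed as the reaction energy of the trifluoroacetyl member, -22.1 kcal/mol as that of the cyano member; the two differ by 8.8 kcal/mol, with the cyano member the lower. Taken at B3LYP-D3(BJ)/def2-TZVP, the reaction energy is -13.0 kcal/mol in the trifluoroacetyl member's case and -23.1 kcal/mol in the cyano member's: the cyano member is lower in reaction energy by 10.1 kcal/mol. Run the cyano member's reaction forwards and the trifluoroacetyl member's backwards, on paper: the energy of that exchange is the cyano member's reaction energy less the trifluoroacetyl member's. The shifts from B3LYP-D3(BJ)/def2-SVP to B3LYP-D3(BJ)/def2-TZVP are +0.3 kcal/mol (the trifluoroacetyl member) and -1.0 kcal/mol (the cyano member); with its sign, the difference is -8.8 kcal/mol before and -10.1 kcal/mol after the change, 1.3 kcal/mol apart. From 264 reactions of this class 368 pairs were formed and counted: the median sizes are 0.9 kcal/mol for the shift of a reaction energy and 0.6 kcal/mol for the change of a difference; in eight pairs out of ten the change stays at 1.2 kcal/mol or less; a lower member is named at B3LYP-D3(BJ)/def2-SVP in 303 pairs; at B3LYP-D3(BJ)/def2-TZVP that member stays lower in 286, gives way in none, and the call is too close in 17; that count includes this pair. For one more pair from the class, take the difference as it stands at B3LYP-D3(BJ)/def2-SVP and use that value at B3LYP-D3(BJ)/def2-TZVP: eight pairs out of ten stay within 1.2 kcal/mol; the lower member stays the lower in 286 of 303 pairs that can be ranked; for a single reaction energy the median shift is 0.9 kcal/mol, above the difference's 0.6 kcal/mol yet under two times that; agreement between the two settings is counted; the accuracy of either level is a separate matter. Carried over unchanged, this pair's difference would be off by 1.3 kcal/mol, outside the 1.2 kcal/mol allowed; and the cyano member keeps the lower reaction energy from B3LYP-D3(BJ)/def2-SVP to B3LYP-D3(BJ)/def2-TZVP.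

How often such an estimate holds was counted on some computed cases of the class; for further cases it may hold less often.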